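The forecaster thought of a ring-shaped reshuffle on seeing the structures. I follow that thought before I look at anything computed.

I start from `C=CC[S@+](C)[CH-]S(C)(=O)=O`. With labels it is `CS(=O)(=O)[CH-:3][S@@+:1](C)[CH2:2][CH:9]=[CH2:5]`. C3 carries a formal negative charge. S1 next to it carries a formal positive charge. C3 also bears the methanesulfonyl group. S1 holds a methyl group and the allyl chain, which runs from C2 through C9 to C5. The target is `[CH2:2]=[CH:9][CH2:5][C@@H:3]([S:1]C)S(C)(=O)=O`. I commit to the bond list. C5-C3 forms. C2-S1 breaks. C9-C2 rises to a double bond. C5-C9 drops to a single bond. S1 ends as a neutral sulfide sulfur, and C3 becomes a stereocentre.

Now the forecaster's reasoning. The forecaster pictured C3 reaching for C5 while the allyl chain lets go of S1. The forecaster reasoned that the methanesulfonyl group spreads out the negative charge on C3. It reasoned that such a carbanion would be stabilised and would attack with reduced vigour. The barrier should then sit above that of an ylide lacking this group. The forecaster thought the methyl group on S1 a spectator, and it expected nothing to stand in the way at the unsubstituted end C5. For the geometry, the forecaster expected C2-S1 to be noticeably stretched at the saddle point. It expected C5-C3 at a similar distance, slightly shorter. The forecaster argued that C3 would need appreciable bond formation to pay for the lost delocalisation. Making and breaking should then be about equally advanced. The forecaster concluded that the transition state would be central between the two sides.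

That is the forecast. I turn to the calculation and take geometry before energy.

I ask about the breaking bond. How long is it to begin with? The optimised structure has C2-S1 at 1.92 Å at the reactant end of the path. At the top of the path I find C2-S1 at 2.26 Å at the transition state. On this distance, the forecast of 2.30 Å for C2-S1 was 0.04 Å too long, which counts as a hit.

Next the forming bond. The saddle point shows C5-C3 at 2.66 Å. The forecast of 2.25 Å for C5-C3 was 0.41 Å too short. For scale I note where this contact finishes: the path closes with C5-C3 at 1.54 Å at the product end of the path.

Lengths are one measure. Bond orders are another, and I need a convention for them: charges are IAO charges and bond orders are Wiberg bond orders in the IAO basis, at B3LYP-D3(BJ)/def2-SVP. The allyl chain comes next. I read a C9-C2 bond order of 1.31 at the transition state and a C5-C9 bond order of 1.66. For the remaining pair the analysis has a C2-S1 bond order of 0.46 and a C5-C3 bond order of 0.21. How far along is that? C2-S1 has made 40% of its change in bond order. C5-C3 has made 18% of its change in bond order. So breaking runs ahead of making, whereas the forecaster expected the two to be about equally advanced. As an overall figure, the two forming and breaking bonds have made 29% of their change in bond order on average. As to where the saddle point lies, the blind forecast that the transition state would be central does not hold: this is an early transition state.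

I check the charges, each atom against itself. C3 goes from C3 with a charge of -0.88 e at the reactant end of the path to C3 with a charge of -0.75 e at the transition state. S1 goes from S1 with a charge of 0.75 e at the reactant end of the path to S1 with a charge of 0.56 e at the transition state.

Now energy. I fix the convention before any value: unless something else is named, an energy here is an electronic energy at ωB97X-D/def2-TZVP on geometries from B3LYP-D3(BJ)/def2-SVP in the gas phase, and a barrier is counted from the reactant at its lowest located minimum. I look at the whole step, end to end. The computed result is a reaction energy in electronic energy between the separate, relaxed molecules of the two sides at ωB97X-D/def2-TZVP//B3LYP-D3(BJ)/def2-SVP in the gas phase that comes to -39.0 kcal/mol.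

Does a surrounding medium matter for the climb? In the polar case, going from the gas phase to the SMD (solvation model based on density) continuum model of acetonitrile at B3LYP-D3(BJ)/def2-SVP, in electronic energy, lowers the barrier, counted from the reactant at its lowest located minimum, by 1.8 kcal/mol. In the other case, going from the gas phase to the SMD (solvation model based on density) continuum model of toluene at B3LYP-D3(BJ)/def2-SVP, in electronic energy, lowers the barrier, counted from the reactant at its lowest located minimum, by 1.3 kcal/mol.

One question is left: how high is the climb itself? I get a barrier in electronic energy above the reactant at its lowest located minimum at ωB97X-D/def2-TZVP//B3LYP-D3(BJ)/def2-SVP in the gas phase that comes to 13.1 kcal/mol. Regarding that height, the blind forecast of 21.0 kcal/mol for the barrier in electronic energy above the reactant at its lowest located minimum at ωB97X-D/def2-TZVP//B3LYP-D3(BJ)/def2-SVP in the gas phase was 7.9 kcal/mol too high.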